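`CC[N+:5](=[CH2:7])[O-:2].C[C:6]#[CH:9]>>CC[N:5]1[CH2:7][C:6](C)=[CH:9][O:2]1`

`COC(=O)C[N+:5](=[CH2:7])[O-:2].C[C:6]#[CH:9]>>COC(=O)C[N:5]1[CH2:7][C:6](C)=[CH:9][O:2]1`

One class holds both reactions shown: taken from left to right as drawn, either one is a 1,3-dipolar cycloaddition of a nitrone to an alkyne.

One group separates the two reactions: N5 carries an ethyl group in the ethyl member and a (methoxycarbonyl)methyl group in the (methoxycarbonyl)methyl member. The left-hand side of each reaction holds two separate molecules. One is the nitrone, in which N5 bears a positive formal charge and is doubly bonded to the methylene carbon C7 and singly bonded to O2, which bears a negative formal charge. The other, the same in both members, is an alkyne with a triple bond between C6, which carries a methyl group, and the terminal carbon C9. The right-hand side of each reaction holds one neutral molecule with a five-membered ring, running N5, C7, C6, C9, O2 and back to N5. This ring has two bonds that the left-hand side lacks: C7-C6 and O2-C9. C7-N5 drops to a single bond, and C6-C9, a triple bond on the left, is a double bond on the right. No bond between two atoms is lost outright. The changed group stands directly on N5, an atom whose bonds change, on both sides of the reaction. In the (methoxycarbonyl)methyl group, a methylene carbon joins N5 and the ester group lies one carbon away from that nitrogen.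

The reaction energies compared are electronic ones, from the single level B3LYP-D3(BJ)/def2-SVP; for both members the reaction energy is taken between the separate, relaxed molecules of the two sides, right-hand side less left-hand side; lower means further towards the negative; at 1.0 kcal/mol or less apart, two reaction energies are too close to call; in the solvent model no structure is relaxed again: reactants and products stand as optimised in the gas phase.

For the reaction energy in the gas phase the calculation returns -47.8 kcal/mol for the ethyl member and -51.8 kcal/mol for the (methoxycarbonyl)methyl member; the (methoxycarbonyl)methyl member's reaction energy is the lower of the two, by 4.0 kcal/mol.

The ethyl member's reaction energy in a conductor-like polarizable continuum model of toluene amounts to -45.0 kcal/mol, the (methoxycarbonyl)methyl member's to -48.6 kcal/mol, so that the (methoxycarbonyl)methyl member lies 3.6 kcal/mol lower.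

The difference, the (methoxycarbonyl)methyl member's reaction energy less the ethyl member's, is what a formal exchange would cost or give: the (methoxycarbonyl)methyl member's reaction forwards together with the ethyl member's backwards.

On going from the gas phase to the conductor-like model of toluene the reaction energy of the ethyl member shifts by +2.8 kcal/mol, the one of the (methoxycarbonyl)methyl member by +3.2 kcal/mol; with its sign, the difference is -4.0 kcal/mol before and -3.6 kcal/mol after the change, 0.4 kcal/mol apart.

Within the class (301 counted pairs from 307 reactions), one reaction energy shifts by 2.9 kcal/mol and a pair's difference by 0.2 kcal/mol (median sizes); in eight pairs out of ten the difference changes by 0.5 kcal/mol at most; for the 193 pairs that can be ranked in the gas phase, the ranking in the conductor-like model of toluene is the same in 183, reversed in none and too close to call in 10; this pair was itself counted.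

For a pair of the class that was not counted, estimate the difference in the conductor-like model of toluene by the one in the gas phase; eight times out of ten the two lie within 0.5 kcal/mol; in 183 of the 193 ranked pairs the lower member stays the same; the 0.2 kcal/mol of a difference compares with 2.9 kcal/mol for a reaction energy on its own: at least double; the accuracy of the continuum model is not what these counts test.

The rule, applied to this pair, misses by 0.4 kcal/mol, within the 0.5 kcal/mol allowed; the (methoxycarbonyl)methyl member stays the lower member, in the gas phase and in the conductor-like model of toluene.

How often such an estimate holds was counted on some computed cases of the class; for further cases it may hold less often.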